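`CC(=O)c1ccc([C@H:7]2[CH:9]=[CH:2][CH2:3][O:6][S@@:8]2=O)cc1>>CC(=O)c1ccc(/[CH:7]=[CH:9]/[CH:2]=[CH2:3])cc1.O=[S:8]=[O:6]`

`O=[S@:8]1[O:6][CH2:3][CH:2]=[CH:9][C@@H:7]1Cc1ccccc1>>O=[S:8]=[O:6].c1ccc(C/[CH:7]=[CH:9]/[CH:2]=[CH2:3])cc1`

The two reactions drawn here belong to one class: read from left to right, each is a retro-hetero-Diels-Alder loss of sulfur dioxide from a sultine to a diene.

A single change separates the two structures: the group on C7 of the sultine ring is 4-acetylphenyl in the 4-acetylphenyl member and benzyl in the benzyl member. Each reactant is a six-membered ring, running C7, C9, C2, C3, O6, S8 and back to C7. S8 is a sulfur atom bonded to O6 in the ring and carrying a second, double-bonded oxygen outside it; C3 is a methylene carbon, C7 carries one hydrogen, and C9 and C2 are joined by the ring's carbon-carbon double bond. In both members two bonds break, C7-S8 and C3-O6, and the ring opens into two molecules. Along the carbon chain, C7-C9 rises to a double bond, C9-C2 drops to a single bond and C2-C3 rises to a double bond. O6-S8 rises to a double bond as well. In the 4-acetylphenyl member the group's phenyl ring is attached directly to C7 and carries the acetyl group at the ring carbon opposite that attachment. In the benzyl member a methylene carbon stands between C7 and an unsubstituted phenyl ring. In each case the group sits on C7, an atom of the breaking bond C7-S8. The products are sulfur dioxide, built from S8, O6 and the outer oxygen, and a diene running from C7 to C3, whose C7 end bears the group and whose C3 end is a terminal methylene.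

For either member a barrier is the height above the reactant at its lowest located minimum; at 1.0 kcal/mol or less a gap counts as too close to call; one set of geometries, from B3LYP-D3(BJ)/def2-SVP, serves both levels; the barriers are given in electronic energy, in the gas phase. The 4-acetylphenyl member's barrier stands at 17.3 kcal/mol and the benzyl member's at 21.3 kcal/mol at B3LYP-D3(BJ)/def2-SVP; the gap is 4.0 kcal/mol, and the lower barrier is the 4-acetylphenyl member's. At B3LYP-D3(BJ)/def2-TZVP the barrier is 13.9 kcal/mol for the 4-acetylphenyl member and 17.4 kcal/mol for the benzyl member; the gap is 3.5 kcal/mol, and the lower barrier is the 4-acetylphenyl member's. Going from B3LYP-D3(BJ)/def2-SVP to B3LYP-D3(BJ)/def2-TZVP, the barrier of the 4-acetylphenyl member moves by -3.4 kcal/mol, that of the benzyl member by -3.9 kcal/mol; taken as the benzyl member's barrier less the 4-acetylphenyl member's, the gap is +4.0 kcal/mol at B3LYP-D3(BJ)/def2-SVP and +3.5 kcal/mol at B3LYP-D3(BJ)/def2-TZVP, a move of 0.5 kcal/mol. Across 240 counted pairs of 221 reactions in this class, by size, the median move is 4.4 kcal/mol for a barrier and 0.3 kcal/mol for a gap, and eight gaps of ten move by 1.0 kcal/mol or less; counted over the 117 pairs whose gap is called at B3LYP-D3(BJ)/def2-SVP: the same order at B3LYP-D3(BJ)/def2-TZVP in 105, the other order in none, too close to call in 12; this pair is among those counted. When a further pair of the class is taken up, the gap at B3LYP-D3(BJ)/def2-SVP stands for the gap at B3LYP-D3(BJ)/def2-TZVP, give or take 1.0 kcal/mol in eight cases of ten; the barriers themselves move at least twice as far: 4.4 kcal/mol in the median against 0.3 kcal/mol; these numbers leave aside how near either level comes to the truth. This pair's gap moves by 0.5 kcal/mol, within the allowance of 1.0 kcal/mol; and the order stands: the lower barrier is the 4-acetylphenyl member's at B3LYP-D3(BJ)/def2-SVP and at B3LYP-D3(BJ)/def2-TZVP.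

How often such an estimate holds was counted on some computed cases of the class; for further cases it may hold less often.

With the geometries unchanged, a better level, ωB97M-V/def2-TZVP, gives barriers of 25.4 kcal/mol for the 4-acetylphenyl member and 27.9 kcal/mol for the benzyl member.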